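`[CH2:1]=[NH+:9][CH2-:3].CC(=O)O[CH:8]=[CH2:4]`

Start with what sits where on the drawing. Put your finger on C8, the alkene carbon that carries the group, here an acetoxy group: `[CH2:1]=[NH+:9][CH2-:3].CC(=O)O[CH:8]=[CH2:4]>>CC(=O)O[C@H:8]1[CH2:3][NH:9][CH2:1][CH2:4]1`. The other alkene carbon, C4, is a bare methylene end with no group on it. The partner `[CH2:1]=[NH+:9][CH2-:3]` is the same in all seven members: C1 is doubly bonded to N9, N9 has a hydrogen and a formal plus charge, and C3 is a methylene end with a formal minus charge.

What happens to these atoms? Two new bonds form, C1-C4 and C3-C8, and a ring of five atoms closes through C1, C4, C8, C3 and N9. C4-C8 drops to a single bond, and C1-N9 drops to a single bond. For the acetoxy member the product is `CC(=O)O[C@@H]1CCNC1`.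

What differs, then? Only the group on C8, and in every member it sits directly on a reacting atom. You can sort the members by the atom that touches C8. In the acetoxy member that atom is an oxygen, and the oxygen also carries an acetyl group. In `[CH2:4]=[CH:8]C(C)(C)C`, `[CH2:4]=[CH:8]CC(C)C`, `[CH2:4]=[CH:8]COC` and `[CH2:4]=[CH:8]C(OC)OC` it is a carbon: the tert-butyl member has a carbon with three methyl groups, the isobutyl member a methylene leading on to a branched carbon, the methoxymethyl member a methylene bearing one oxygen, and the dimethoxymethyl member a carbon bearing two oxygens. The isopropoxy member `[CH2:4]=[CH:8]OC(C)C` puts an oxygen on C8 again, this time one bound to a branched carbon. The acetyl(methyl)amino member `[CH2:4]=[CH:8]N(C)C(C)=O` places a nitrogen on C8, and that nitrogen holds a methyl group and an acetyl group. Three members have a heteroatom on C8, and four have a carbon there.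

From the structures alone, what should the barriers do? The forecaster reasoned, mistakenly, that the dipole was the electron-poor partner and that the alkene supplied the electrons; this dipole, an azomethine ylide, is in fact electron-rich and normally the donor. On the forecaster's premise, anything that raised the electron density of the alkene should lower the barrier, and anything that stabilised positive charge at C8 should lower it too. The forecaster expected that the isopropoxy group would sit lowest as a strong lone-pair donor directly on C8. The acetyl(methyl)amino group should come second, since its acetyl group would pull on the nitrogen lone pair. The acetoxy group should come third, as a weaker donor with its oxygen lone pair tied up in the ester. Among the carbon groups the forecaster thought tert-butyl the most polarizable and expected isobutyl right behind it. The methoxymethyl group should lie above those two, since it would withdraw inductively next to C8. With two withdrawing oxygens the dimethoxymethyl group should drain the alkene most and end up highest.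

Now to the calculation: what follows is electronic energy at ωB97M-V/def2-TZVP on geometries from B3LYP-D3(BJ)/def2-SVP in the gas phase, with each barrier counted from the separated molecules, wherever nothing else is named. How does the overall reaction compare from member to member? In rising order of the reaction energy in electronic energy between the separate, relaxed molecules of the two sides at ωB97M-V/def2-TZVP//B3LYP-D3(BJ)/def2-SVP in the gas phase: the dimethoxymethyl member, -76.1 kcal/mol, and the acetoxy member, -75.3 kcal/mol, about the same; the methoxymethyl member, -73.9 kcal/mol; the tert-butyl member, -72.1 kcal/mol, and the isobutyl member, -72.0 kcal/mol, about the same; the isopropoxy member, -70.6 kcal/mol; the acetyl(methyl)amino member, -68.6 kcal/mol.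

Can you read the barriers off those values? Across the series the barrier in electronic energy above the separated molecules at ωB97M-V/def2-TZVP//B3LYP-D3(BJ)/def2-SVP in the gas phase goes up as the reaction energy in electronic energy between the separate, relaxed molecules of the two sides at ωB97M-V/def2-TZVP//B3LYP-D3(BJ)/def2-SVP in the gas phase goes up. For these seven, a line through the 7 members gives the barrier in electronic energy above the separated molecules at ωB97M-V/def2-TZVP//B3LYP-D3(BJ)/def2-SVP in the gas phase a slope of 0.7 kcal/mol per kcal/mol against the reaction energy in electronic energy between the separate, relaxed molecules of the two sides at ωB97M-V/def2-TZVP//B3LYP-D3(BJ)/def2-SVP in the gas phase, with r squared 0.82 and a scatter of 0.7 kcal/mol. You can test such a line on one member: a line against the reaction energy in electronic energy between the separate, relaxed molecules of the two sides at ωB97M-V/def2-TZVP//B3LYP-D3(BJ)/def2-SVP in the gas phase that was fitted without the acetyl(methyl)amino member puts the barrier in electronic energy above the separated molecules at ωB97M-V/def2-TZVP//B3LYP-D3(BJ)/def2-SVP in the gas phase of that member at 4.7 kcal/mol, which came out 2.2 kcal/mol too high.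

Now all seven barriers. The blind forecast that the barriers would rise in the order the isopropoxy member, the acetyl(methyl)amino member, the acetoxy member, the tert-butyl member, the isobutyl member, the methoxymethyl member and the dimethoxymethyl member does not hold: in rising order of the barrier in electronic energy above the separated molecules at ωB97M-V/def2-TZVP//B3LYP-D3(BJ)/def2-SVP in the gas phase: the dimethoxymethyl member, -2.2 kcal/mol; the acetoxy member, -0.4 kcal/mol, and the methoxymethyl member, -0.3 kcal/mol, about the same; the isobutyl member, 1.1 kcal/mol; the tert-butyl member, 2.4 kcal/mol, and the acetyl(methyl)amino member, 2.5 kcal/mol, and the isopropoxy member, 3.0 kcal/mol, about the same. Across the seven you have a range of 5.2 kcal/mol between the lowest and the highest value of the barrier in electronic energy above the separated molecules at ωB97M-V/def2-TZVP//B3LYP-D3(BJ)/def2-SVP in the gas phase in the series. On the energies of the geometry step you get a range of 5.8 kcal/mol between the lowest and the highest value of the barrier in electronic energy above the separated molecules at B3LYP-D3(BJ)/def2-SVP in the gas phase in the series.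

Does the reaction energy go along with the barrier here?

Among the seven members, in every pair that differs in both, the lower barrier in electronic energy above the separated molecules at ωB97M-V/def2-TZVP//B3LYP-D3(BJ)/def2-SVP in the gas phase goes with the lower reaction energy between the separate, relaxed molecules of the two sides; in two further pairs the barrier differs though the reaction energy does not.

Now to the transition states themselves. For the quantities that come next, charges are IAO charges and bond orders are Wiberg bond orders in the IAO basis, at B3LYP-D3(BJ)/def2-SVP. Where on the path do these structures stand? The transition state is early in all seven members.

What about the new bond at C4? In rising order of the length of C1-C4 at the transition state: the acetyl(methyl)amino member, 2.32 Å; the isopropoxy member, 2.37 Å; the tert-butyl member, 2.45 Å, and the acetoxy member, 2.47 Å, and the isobutyl member, 2.47 Å, about the same; the methoxymethyl member, 2.51 Å; the dimethoxymethyl member, 2.56 Å. Does the C1-C4 distance go along with the barrier?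

Among the seven members, in every pair that differs in both, the lower barrier in electronic energy above the separated molecules at ωB97M-V/def2-TZVP//B3LYP-D3(BJ)/def2-SVP in the gas phase goes with the longer C1-C4 distance at the transition state; in three further pairs the barrier differs though that distance does not.

Now set C3-C8 beside it in single members. C1-C4 at the transition state of the dimethoxymethyl member, 2.56 Å, and C3-C8, 2.55 Å, are about the same. Turn to an oxygen on C8: C1-C4 at the transition state of the isopropoxy member, 2.37 Å, is shorter than C3-C8, 2.51 Å. At the transition state of the isopropoxy member, C1-C4 and C3-C8 are about equally far along. With a nitrogen on C8, C1-C4 at the transition state of the acetyl(methyl)amino member, 2.32 Å, is shorter than C3-C8, 2.54 Å.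

One more quantity remains, the charge on C8. An oxygen on that carbon comes with 0.01 e on C8 at the transition state of the acetoxy member and 0.03 e on C8 at the transition state of the isopropoxy member. Among the groups joined through carbon there is -0.16 e on C8 at the transition state of the tert-butyl member, -0.16 e on C8 at the transition state of the isobutyl member and -0.18 e on C8 at the transition state of the methoxymethyl member. The dimethoxymethyl group brings -0.19 e on C8 at the transition state of the dimethoxymethyl member, and a nitrogen on that carbon comes with -0.08 e on C8 at the transition state of the acetyl(methyl)amino member. Does the charge on C8 go along with the barrier?

Among the seven members, in nine of the twelve pairs that differ in both, the lower barrier in electronic energy above the separated molecules at ωB97M-V/def2-TZVP//B3LYP-D3(BJ)/def2-SVP in the gas phase goes with the more negative charge on C8 at the transition state, in the other three with the more positive; in five further pairs the barrier differs though that charge does not.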